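`Fc1ccc([C:3]#[N+:4][O-:6])cc1.C[C:1](F)=[CH2:8]>>C[C@:1]1(F)[C:3](c2ccc(F)cc2)=[N:4][O:6][CH2:8]1`

`Fc1ccc([C:3]#[N+:4][O-:6])cc1.C[C:1](C)=[CH2:8]>>C[C:1]1(C)[C:3](c2ccc(F)cc2)=[N:4][O:6][CH2:8]1`

Each of the two reactions drawn here, read from left to right, is a 1,3-dipolar cycloaddition of a nitrile oxide to an alkene.

The fluoro member carries a fluorine atom on C1 of the alkene where the methyl member carries a second methyl group. C1 is the substituted alkene carbon, so the changed group sits directly on an atom that gains a bond. The other alkene carbon, C8, is a methylene end in both members. The alkene of the fluoro member is propene with fluorine on its central carbon, and that of the methyl member is isobutene. The partner molecule, identical in both members, is a nitrile oxide: C3 bears a benzene ring with a fluorine para to it and is triply bonded to N4, which has a formal positive charge and carries O6 with a formal negative charge. Two bonds form, C3-C1 and O6-C8, and no drawn bond breaks. C1-C8 drops to a single bond, and C3-N4 is drawn double in the product. Each product is a five-membered ring of C1, C3, N4, O6 and C8, with the fluorinated aryl group on C3. In the product of the fluoro member C1 is a stereocentre, drawn as one enantiomer; in that of the methyl member C1 is none.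

Both levels are asked on one set of geometries, optimised at B3LYP-D3(BJ)/def2-SVP; which barrier is the lower is said only for gaps over 1.0 kcal/mol; the barriers are told in electronic energy, in the gas phase; the zero of both barriers is the separated molecules. At B3LYP-D3(BJ)/def2-SVP one finds a barrier of 13.5 kcal/mol for the fluoro member and of 13.2 kcal/mol for the methyl member: the two lie 0.3 kcal/mol apart, too close to call. The barriers at B3LYP-D3(BJ)/def2-TZVP are 17.0 kcal/mol for the fluoro member and 15.8 kcal/mol for the methyl member: the methyl member has the lower one, by 1.2 kcal/mol. The barriers move by +3.5 kcal/mol for the fluoro member and by +2.6 kcal/mol for the methyl member between B3LYP-D3(BJ)/def2-SVP and B3LYP-D3(BJ)/def2-TZVP; the methyl member's barrier less the fluoro member's makes a gap of -0.3 kcal/mol before the change and of -1.2 kcal/mol after, a move of 0.9 kcal/mol. For the 781 pairs counted in this class, which 884 reactions make up, the median size of a barrier's move is 2.8 kcal/mol, that of a gap's move 0.3 kcal/mol; 0.7 kcal/mol or less holds for eight of ten gaps; among the 445 pairs with a called gap at B3LYP-D3(BJ)/def2-SVP the order is the same at B3LYP-D3(BJ)/def2-TZVP for 378, the other way round for none and too close to call for 67; this pair is one of those counted. For a further pair of this class, the gap at B3LYP-D3(BJ)/def2-TZVP is usually found within 0.7 kcal/mol of the gap at B3LYP-D3(BJ)/def2-SVP; the barriers themselves move at least twice as far: 2.8 kcal/mol in the median against 0.3 kcal/mol; these numbers leave aside how near either level comes to the truth. Worked on this pair: a move of 0.9 kcal/mol, beyond the 0.7 kcal/mol that eight of ten keep; and an order that cannot be called at B3LYP-D3(BJ)/def2-SVP is called at B3LYP-D3(BJ)/def2-TZVP: the lower barrier is the methyl member's.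

How often such an estimate holds was counted on some computed cases of the class; for further cases it may hold less often.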